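`CN(C)C(=O)C[CH2:2][C:8](=O)[N:7]=[N+:4]=[N-:1]`

The reacting carbon C8 in `CN(C)C(=O)C[CH2:2][C:8](=O)[N:7]=[N+:4]=[N-:1]` is a carbonyl carbon: it carries a doubly bonded oxygen, the methylene carbon C2 and the azide nitrogen N7. The azide unit runs N7, N4, N1, with a formal positive charge on N4 and a formal negative charge on N1. N7 bears no hydrogen, and C8 is its sole substituent. C2 carries two hydrogens, and its other carbon neighbour is a second methylene group. That second methylene group is bonded to the carbonyl carbon of a dimethylamide group, whose nitrogen bears two methyl groups. One methylene carbon therefore separates the amide carbonyl carbon from C2, and two separate it from C8. The step as drawn reads `CN(C)C(=O)C[CH2:2][C:8](=O)[N:7]=[N+:4]=[N-:1]>>CN(C)C(=O)C[CH2:2][N:7]=[C:8]=O.[N:4]#[N:1]`. As drawn, from left to right, this step is a Curtius rearrangement.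

Between the two sides of the equation, one bond forms and two break. C2-N7 forms, a new bond between the methylene carbon and the azide nitrogen that is bonded to C8 in the reactant. C2-C8 breaks, so the carbon chain ends at nitrogen on the product side. N7-N4 breaks, and this separates the two terminal azide nitrogens from the organic fragment as dinitrogen, `[N:4]#[N:1]`. One molecule thus gives two. C8-N7, drawn as a single bond in the reactant, rises to a double bond. C8 keeps its oxygen, and in the isocyanate `CN(C)C(=O)C[CH2:2][N:7]=[C:8]=O` it is bonded to just two atoms, N7 and that oxygen, each by a double bond. N7 ends up bonded to C2 and C8. N4-N1, drawn as a double bond in the azide, is the triple bond of dinitrogen on the product side, and the drawn products carry no formal charges. C2 keeps both of its hydrogens and its bond to the neighbouring methylene group. The dimethylamide group and the second methylene group appear on the product side exactly as in the reactant, now attached through C2 to the isocyanate nitrogen N7.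

At B3LYP-D3(BJ)/def2-SVP in the gas phase: electronic energies, counted from the minimum at the reactant end of the path; a bond's progress is the share made of its change in Wiberg bond order between the path's two ends. The barrier comes to 34.7 kcal/mol, the reaction energy to -45.3 kcal/mol. The saddle point has C2-N7 at 2.19 Å (bond order 0.16), C2-C8 at 1.59 Å (bond order 0.78) and N7-N4 at 1.81 Å (bond order 0.46). On the mean the three forming and breaking bonds have come 35% of their way at the saddle point; the 165 steps of its class computed alike show a median of 35%, eight of ten between 33% and 36%: this step lies at that median. Halved at the median of their reaction energies, -47.7 kcal/mol, these steps show a median of 35% at the saddle points of the more downhill half and of 35% in the other half: within a point of each other: in this class the two halves do not part; this step is of the less downhill half. Three classes computed alike, in the order of their median reaction energies, each with that median and with the median of how far the bonds have come at its saddle points: this step's class, 165 steps: -47.7 kcal/mol, 35%; a propargyl Claisen-type [3,3]-sigmatropic rearrangement to an allene, 120 steps: -24.9 kcal/mol, 38%; a loss of dinitrogen from a 2,5-disubstituted tetrazole to a nitrile imine, 74 steps: +20.4 kcal/mol, 68%. In this step's class the bonds have come within 2 points of the class's median in eight of ten or more of the steps: so much to allow for on a next step of the class. With the geometries unchanged, a better level, ωB97M-V/def2-TZVP, gives this step a barrier of 26.6 kcal/mol and a reaction energy of -53.1 kcal/mol. At ωB97M-V/def2-TZVP the median reaction energy for this step's class would be about -56 kcal/mol in place of -47.7 kcal/mol.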